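What sits on and next to the reacting atoms in `C[C:6]1=[C:8](C2CCC2)[CH2:1][S:4](=O)(=O)[CH2:7]1>>C[C:6]([C:8](C1CCC1)=[CH2:1])=[CH2:7].O=[S:4]=O`? Sulfur atom S4 bears two oxygens, each drawn with a double bond, and its two carbon neighbours are C1 and C7. These are methylene carbons with two hydrogens each. C8, bonded to C1, carries a cyclobutyl group and no hydrogen. C6, bonded to C7, carries a methyl group and no hydrogen.

What are the molecules on each side? The reactant `CC1=C(C2CCC2)CS(=O)(=O)C1` is built on a single five-membered ring of one sulfur and four carbons. The product side holds two molecules: the open-chain diene `C=C(C)C(=C)C1CCC1` and sulfur dioxide, `O=S=O`.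

As drawn, from left to right, this step is a cheletropic loss of sulfur dioxide from a 3-sulfolene to a diene.

Which bonds are gone? C1-S4 and C7-S4 break, one on each side of S4.

Which bonds are new? No bond joins two atoms that were apart in the ring. The change among the carbons lies in the bond orders as drawn: C1-C8 rises to a double bond, C6-C7 rises to a double bond, and C8-C6, the ring bond opposite S4, drops to a single bond. The diene chain runs C1, C8, C6, C7, with a methylene carbon at each end.

The geometries come from B3LYP-D3(BJ)/def2-SVP and stay the same at both levels; the energies are electronic, in the gas phase; a reaction energy is the difference between the separate, relaxed molecules of the two sides. At B3LYP-D3(BJ)/def2-SVP this step's reaction energy is 10.4 kcal/mol; at B3LYP-D3(BJ)/def2-TZVP it is 15.6 kcal/mol, a shift of +5.2 kcal/mol. Among the 493 steps counted for this class, the same change of level shifts the reaction energy by +4.1 kcal/mol in the median, by +2.3 kcal/mol to +5.6 kcal/mol in eight of ten; this step is among those counted and lies inside that span. For a further step in this class, the reaction energy at B3LYP-D3(BJ)/def2-TZVP is estimated as the one at B3LYP-D3(BJ)/def2-SVP plus 4.1 kcal/mol, with a margin of 1.8 kcal/mol, as far as that span reaches from the median; the margin tells how well the one level can stand in for the other in this class, not how accurate either is. For this step the rule yields 10.4 kcal/mol plus 4.1 kcal/mol, that is 14.5 kcal/mol, where B3LYP-D3(BJ)/def2-TZVP gives 15.6 kcal/mol, a gap of 1.1 kcal/mol, inside the margin.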